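I start where the forecaster started, with the structures: `C[O:6][C:8][O:7]C.CN(C)C(=O)[C:1](C)=[CH2:2]>>CN(C)C(=O)[C@@:1]1(C)[C@:8]([O:6]C)([O:7]C)[CH2:2]1`.

As drawn, from left to right, this step is an addition of a singlet carbene to an alkene (cyclopropanation).

Partner A is `C[O:6][C:8][O:7]C`, which bears O6, O7 and C8, and partner B is `[CH2:2]=[C:1](C)C(=O)N(C)C`, which bears C1 and C2.

I read the drawing. C8 carries two methoxy groups. C1 bears a methyl group and the dimethylamide group. C2 is a bare methylene end. C8-C2 forms and C8-C1 forms. C2-C1 drops to a single bond. The product holds a three-membered ring.

The forecaster reasoned that the oxygen lone pairs would feed the empty orbital on C8. It reasoned that this would make partner A strongly nucleophilic and quite stable on its own. The forecaster thought that the amide carbonyl would draw electron density out of the double bond. The forecaster concluded that the filled lone pair on C8 should be the donor and the alkene the acceptor. It expected C2 to be the best acceptor site, since attack there would put the developing negative charge on C1 beside the carbonyl. The forecaster expected C8-C2 to be well on its way at the saddle point. It expected C8-C1 to be still long and only beginning to form. The forecaster argued that the stabilised carbene would raise the cost of engaging it. It argued that the electron-poor alkene and the strongly exothermic ring closure would keep the barrier down, and that a tertiary amide would be a weaker acceptor than an ester. The forecaster judged that one bond far from formed and the other still long would place the transition state early.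

Now I open the calculation. Geometry comes first. The optimised structure has C8-C2 at 2.01 Å at the transition state. The forecast of 2.20 Å for C8-C2 was 0.19 Å too long. Next comes C8-C1 at 2.71 Å. The forecast of 2.80 Å for C8-C1 was 0.09 Å too long, which counts as a hit.

Where do the two bonds end up? I note C8-C2 at 1.49 Å at the product end of the path and C8-C1 at 1.51 Å.

I need a yardstick next. Charges are IAO charges and bond orders are Wiberg bond orders in the IAO basis, at B3LYP-D3(BJ)/def2-SVP. How far have the two bonds come? The saddle point carries a C8-C2 bond order of 0.45 at the transition state and a C8-C1 bond order of 0.22. The neighbouring bonds belong here too. I note a C2-C1 bond order of 1.45, with an O6-C8 bond order of 1.25 and a C8-O7 bond order of 1.26. C8-C2 has made 47% of its change in bond order, and C8-C1 has made 24% of its change in bond order. The two forming bonds have made 35% of their change in bond order on average. The blind forecast that the transition state would be early holds: the saddle point is early.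

And the course of the path? The path runs in two stages through a single transition state, with no minimum between them. Along the path C8-C2 changes before C8-C1.

Now the charges. I set 0.07 e on C8 at the reactant end of the path beside 0.21 e on C8 at the transition state. For the next atom I set -0.29 e on C2 at the reactant end of the path beside -0.21 e on C2 at the transition state. The third atom gives -0.02 e on C1 at the reactant end of the path and -0.12 e on C1 at the transition state. Then I count by molecule. Partner A has given up 0.16 e of charge at the transition state, and partner B has taken up 0.16 e of charge at the transition state.

Which orbital pair lies closer? The gap from the HOMO of partner A to the LUMO of partner B at B3LYP-D3(BJ)/def2-SVP, 5.5 eV, is smaller than the gap from the HOMO of partner B to the LUMO of partner A at B3LYP-D3(BJ)/def2-SVP, 6.6 eV.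

Energies remain. The level is ωB97X-D/def2-TZVP//B3LYP-D3(BJ)/def2-SVP in the gas phase and the energies are given in electronic energy, unless something else is named; a barrier is counted from the separated molecules. Bending the partners into place comes at a price. The electronic distortion energy of partner B at B3LYP-D3(BJ)/def2-SVP in the gas phase, 10.2 kcal/mol, is larger than that of partner A, 1.7 kcal/mol. Against that stands an electronic interaction energy of -10.6 kcal/mol between the two distorted partners at the transition state at B3LYP-D3(BJ)/def2-SVP in the gas phase. The whole step comes with a reaction energy of -40.1 kcal/mol in electronic energy between the separate, relaxed molecules of the two sides at ωB97X-D/def2-TZVP//B3LYP-D3(BJ)/def2-SVP in the gas phase.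

How high is the pass? In the calculation, keeping the structures of the saddle point and of the minima on both sides as B3LYP-D3(BJ)/def2-SVP gave them, the barrier in electronic energy above the separated molecules in the gas phase is 6.4 kcal/mol at M06-2X/6-311+G(d,p), 3.6 kcal/mol at M06-2X/6-31G(d) and 9.6 kcal/mol at ωB97X-D/def2-TZVP. The blind forecast of 9.5 kcal/mol for the barrier in electronic energy above the separated molecules at ωB97X-D/def2-TZVP//B3LYP-D3(BJ)/def2-SVP in the gas phase was 0.1 kcal/mol too low, which counts as a hit.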